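`COC(=O)C[C:5](=[CH2:4])[CH2:2][S:9][C:6]#[N:8]>>COC(=O)C[C:5]([CH2:4][N:8]=[C:6]=[S:9])=[CH2:2]`

`COC(=O)[C:5](=[CH2:4])[CH2:2][S:9][C:6]#[N:8]>>COC(=O)[C:5]([CH2:4][N:8]=[C:6]=[S:9])=[CH2:2]`

As drawn, from left to right, either reaction is a [3,3]-sigmatropic rearrangement of an allylic cyanate or thiocyanate to an isocyanate or isothiocyanate.

The single change between the two structures is one methylene unit: the (methoxycarbonyl)methyl member has a methylene between C5 and the ester carbonyl, and the methoxycarbonyl member has the ester carbonyl carbon bonded straight to C5. The rest of the two drawings is identical. Each starting molecule is an allylic thiocyanate. C4 is a terminal methylene, double-bonded to C5, and C5 is single-bonded to C2, a second methylene. C2 carries S9, and S9 carries the cyano group, with C6 triple-bonded to N8. In both reactions one bond forms, N8-C4, and one breaks, S9-C2, and the reacting atoms form a ring of six atoms at the transition state. In the same step C5-C4 drops to a single bond, C2-C5 rises to a double bond, C6-S9 rises to a double bond, and N8-C6 becomes a double bond. The changed group sits on C5, which keeps its three neighbours and stands next to both C4 and C2, the carbons where the bonds form and break. Each product is an allylic isothiocyanate: C4 carries N8, and C2 is now the terminal methylene.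

All barriers here are electronic energies in the gas phase; no lower barrier is named where the two lie within 1.0 kcal/mol; one set of geometries, from B3LYP-D3(BJ)/def2-SVP, serves both levels; the zero of both barriers is the reactant at its lowest located minimum. At B3LYP/def2-SVP one finds a barrier of 23.6 kcal/mol for the (methoxycarbonyl)methyl member and of 20.4 kcal/mol for the methoxycarbonyl member, a gap of 3.2 kcal/mol with the methoxycarbonyl member as the lower. The (methoxycarbonyl)methyl member's barrier stands at 19.9 kcal/mol and the methoxycarbonyl member's at 19.0 kcal/mol at B3LYP-D3(BJ)/def2-SVP, a gap of 0.9 kcal/mol: too close to call. Set against B3LYP/def2-SVP, B3LYP-D3(BJ)/def2-SVP moves the (methoxycarbonyl)methyl member's barrier by -3.7 kcal/mol and the methoxycarbonyl member's by -1.4 kcal/mol; the gap between the two, counted as the methoxycarbonyl member's barrier less the (methoxycarbonyl)methyl member's, changes from -3.2 kcal/mol to -0.9 kcal/mol, by 2.3 kcal/mol. Taking the counted pairs of the class together, 206 pairs of 148 reactions, the median size of a barrier's move is 1.5 kcal/mol, that of a gap's move 0.5 kcal/mol; 1.2 kcal/mol or less holds for eight of ten gaps; the order that is called at B3LYP/def2-SVP, in 144 pairs, stands at B3LYP-D3(BJ)/def2-SVP in 132, is turned round in none and is too close to call in 12; the count holds this pair too. Turning to a further pair of the class, take the gap at B3LYP/def2-SVP as the estimate of the gap at B3LYP-D3(BJ)/def2-SVP, usually to within 1.2 kcal/mol; the barriers themselves move at least twice as far: 1.5 kcal/mol in the median against 0.5 kcal/mol; none of these numbers says how accurate either level is. For this pair the gap's move is 2.3 kcal/mol: beyond the 1.2 kcal/mol of eight in ten; the order of the two is called at B3LYP/def2-SVP and too close to call at B3LYP-D3(BJ)/def2-SVP.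

How often such an estimate holds was counted on some computed cases of the class; for further cases it may hold less often.

With the geometries unchanged, a better level, ωB97M-V/def2-TZVP, gives barriers of 28.7 kcal/mol for the (methoxycarbonyl)methyl member and 26.9 kcal/mol for the methoxycarbonyl member.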